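`F[C:1]([CH:5]=[CH2:3])=[CH2:8].CO/[CH:7]=[CH:9]/[N+](=O)[O-]`

Of the six carbons that react here, three carry a group other than hydrogen: one on the diene and two on the alkene. The fluorine sits on C1, an inner carbon of the diene `F[C:1]([CH:5]=[CH2:3])=[CH2:8]`, and C1 is bonded directly to the methylene end C8. The other inner carbon, C5, carries one hydrogen and links C1 to the second methylene end, C3. The chain of four carbons runs C8, C1, C5, C3, with a double bond at each end and fluorine as its one substituent. The partner `CO/[CH:7]=[CH:9]/[N+](=O)[O-]` is a two-carbon alkene in which each carbon bears one hydrogen and one further group. The methoxy group stands on C7 through its oxygen, and the nitro group stands on C9 through its nitrogen, which carries a formal positive charge, balanced by a formal negative charge on one nitro oxygen. The alkene is drawn with (E) geometry, with the methoxy and nitro groups on opposite sides of the double bond.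

Two new bonds form, C3-C7 and C8-C9, and they link the methylene ends of the diene to the alkene carbons. In the same step C7-C9, C3-C5 and C1-C8 each drop to a single bond, and C5-C1 rises to a double bond. The reacting atoms make a ring of six atoms at the transition state.

The product `CO[C@@H:7]1[CH2:3][CH:5]=[C:1](F)[CH2:8][C@H:9]1[N+](=O)[O-]` is a six-membered carbon ring, and its atoms run C1, C5, C3, C7, C9, C8. Fluorine stays on C1, now an alkene carbon of the ring. The methoxy group stays on C7, next to the methylene carbon C3, and the nitro group stays on C9, next to the methylene carbon C8. C7 and C9 are neighbours and are both drawn as stereocentres. C8 stands between C9 and the fluorine-bearing C1.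

For this reaction's class there is a card, counted over 50 reactions that we computed ourselves; as drawn, each is a Diels-Alder reaction, and each has a path that joins its two ends; all of them are computed here along the path that puts the dienophile's carbonyl, cyano or nitro group exo (away from the diene's inner carbons) and places the carbon that bears it 1,3 to the diene's substituted carbon on the new ring, and pair a 2-substituted open-chain diene with an (E)-1,2-disubstituted alkene. The level is ωB97M-V/def2-TZVP//B3LYP-D3(BJ)/def2-SVP in the gas phase, the energies are electronic, and a barrier counts from the separated molecules. On the card the middle eight tenths of the barriers run from 16.4 kcal/mol to 24.2 kcal/mol, around a median of 19.4 kcal/mol. The card's test on itself: each member is left out in turn and given the median of the others; the mean absolute error is 2.6 kcal/mol, and 54% of the estimates lie within two kcal/mol. The card's estimate for this reaction, made without it, comes to 19.3 kcal/mol. Its calculated barrier is 24.2 kcal/mol. Among the card's barriers this one lies at the upper edge of the span that holds eight of ten. The estimate missed by 4.9 kcal/mol, too low; that is larger than the card's mean error of 2.6 kcal/mol. At the saddle point, for C3-C7 the card's middle eight tenths run from 2.07 Å to 2.18 Å, the card's estimate is 2.13 Å, the calculated length 2.10 Å; for C8-C9 the card's middle eight tenths run from 2.26 Å to 2.47 Å, the card's estimate is 2.38 Å, the calculated length 2.27 Å. By how far its bonds have changed, this is an early transition state.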